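Two bonds have to be made and one broken in `C=[C:7]=[CH2:4].C[N:5](O)[C:3]#N>>C=[C:7]([CH2:4][C:3]#N)[N:5](C)O`: C4-C3 and N5-C7 form, and N5-C3 breaks. Read the drawing with me. In the second molecule, N5 carries a methyl group, a hydroxyl group and the cyano carbon C3. In the other molecule, C7 is the middle carbon of a row of three, double-bonded to the methylene end C4 and to a second methylene end. In the product the cyano group sits on C4 and N5 sits on C7. C7-C4 drops to a single bond, and C7 keeps its other double bond.

Where do the structures of the calculation come from? The saddle point and the minima on both sides were optimised at B3LYP-D3(BJ)/def2-SVP. At that saddle point the reacting atoms C3, C4, C7 and N5 form a ring of four atoms. Two questions are open, then. How high is the barrier? And how far does that number differ when you change the level and leave the structures as they are?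

Start with the convention. Energies are given in electronic energy at B3LYP-D3(BJ)/def2-SVP in the gas phase, unless something else is named, and a barrier is counted from the separated molecules. How high, then? The calculation gives a 40.6 kcal/mol barrier in electronic energy above the separated molecules at B3LYP-D3(BJ)/def2-SVP in the gas phase.

Does another level give another number? Keep the same structures and compute a single point on each. Here you get a 47.9 kcal/mol barrier in electronic energy above the separated molecules at M06-2X/def2-TZVP//B3LYP-D3(BJ)/def2-SVP in the gas phase. Set against B3LYP-D3(BJ)/def2-SVP, M06-2X/def2-TZVP//B3LYP-D3(BJ)/def2-SVP raises the barrier, counted from the separated molecules, by 7.3 kcal/mol, both in electronic energy in the gas phase.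

One more level now, again as single points on those same structures. What do you read there? You read a 47.3 kcal/mol barrier in electronic energy above the separated molecules at ωB97M-V/def2-TZVP//B3LYP-D3(BJ)/def2-SVP in the gas phase. Set against B3LYP-D3(BJ)/def2-SVP, ωB97M-V/def2-TZVP//B3LYP-D3(BJ)/def2-SVP raises the barrier, counted from the separated molecules, by 6.7 kcal/mol, both in electronic energy in the gas phase.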